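In `O=[C:5]=[CH2:8].N#C[C:2]#[CH:7]>>N#C[C:2]1=[CH:7][CH2:8][C:5]1=O`, the reacting atoms of one molecule carry an oxygen and two hydrogens, and those of the other carry a cyano group and one hydrogen. The step drawn here, read from left to right, is a [2+2] cycloaddition of a ketene with an alkyne to a cyclobutenone. The ketene `O=[C:5]=[CH2:8]` is a chain of three heavy atoms. C5 stands in the middle of that chain, with a double bond to oxygen on one side and a double bond to C8 on the other. C5 carries no hydrogen, and C8 is a methylene end with two hydrogens. The alkyne `N#C[C:2]#[CH:7]` is a chain of four heavy atoms: the nitrogen of the cyano group, the cyano carbon, C2 and C7. A triple bond joins C2 and C7. C2 bears the cyano group and no hydrogen, and C7 is the terminal carbon of the chain, with one hydrogen. Two bonds form between the two molecules. C8-C7 joins the methylene end of the ketene to the terminal carbon of the alkyne, and C5-C2 joins the middle carbon of the ketene to the carbon that bears the cyano group. C8-C5 drops to a single bond. C2-C7, a triple bond in the alkyne, is a double bond in the product. The carbon-oxygen double bond and the triple bond of the cyano group are the same on both sides of the arrow. The product contains a new four-membered carbon ring, in which C5 is a ring carbonyl carbon, C8 a ring methylene, C7 a ring carbon with one hydrogen and C2 a ring carbon with the cyano group. Barriers from the separated molecules, in electronic energy, in the gas phase, on geometries optimised at B3LYP-D3(BJ)/def2-SVP. The barrier of this step: 30.6 kcal/mol at B3LYP-D3(BJ)/def2-SVP; 32.8 kcal/mol at B3LYP-D3(BJ)/def2-TZVP; the move, +2.2 kcal/mol. The 33 steps of its class computed alike show +2.9 kcal/mol in the median for that change, eight of ten between +2.2 kcal/mol and +3.8 kcal/mol: this step lies at the lower edge of that span. The barrier at B3LYP-D3(BJ)/def2-SVP with the class's median added came within 0.9 kcal/mol of the barrier at B3LYP-D3(BJ)/def2-TZVP in eight of ten or more of these steps: allow for as much on a next step of the class. This step's own sum, 33.5 kcal/mol, misses its barrier at B3LYP-D3(BJ)/def2-TZVP by 0.7 kcal/mol: within the allowance; with nothing added the two barriers lie 2.2 kcal/mol apart; this step is itself among the 33 steps counted.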